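The question is which bonds change in the step `COC(OC)[C:3](/[CH:9]=[N:8]/C)=[C:4](C)[CH3:7]>>COC(OC)/[C:3](=[CH:9]/[NH:8]C)[C:4](C)=[CH2:7]` and how high its barrier stands. In the reactant `C/[N:8]=[CH:9]/[C:3](=[C:4](C)[CH3:7])C(OC)OC`, N8 bears a methyl group and is double-bonded to C9, which carries one hydrogen and is joined to C3. C3 bears a carbon with two methoxy groups and one hydrogen, and it is double-bonded to C4. C4 bears two methyl groups; C7 is the carbon of one of them, and H7 is one of its three hydrogens. The atoms N8, C9, C3, C4 and C7 form an open chain of five atoms, with H7 on its carbon end.

The step drawn here, read from left to right, is a [1,5] sigmatropic shift of hydrogen from a methyl group, cis to the imine carbon and facing the lone pair of nitrogen, to the nitrogen of a 1-azadiene, giving a dienamine.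

One bond forms and one breaks: H7-N8 forms and H7-C7 breaks. In the same step, C7-C4 rises to a double bond and C3-C9 rises to a double bond, while C4-C3 drops to a single bond and C9-N8 drops to a single bond. In the product `[CH2:7]=[C:4](C)/[C:3](=[CH:9]\[NH:8]C)C(OC)OC`, N8 is the nitrogen of the dienamine and bears the former H7, and C7 is a methylene end with two hydrogens.

In this class one molecule passes through the saddle point; its barriers here are measured from the reactant at its lowest located minimum, at B3LYP-D3(BJ)/def2-SVP, on that level's own geometries and harmonic frequencies, the gas ideal at 1 atm, 298.15 K. A Gibbs free energy of activation adds to the electronic barrier the changes in zero-point energy, thermal enthalpy and, times minus the temperature, entropy. For this step the calculation gives 24.2 kcal/mol in electronic energy and 22.2 kcal/mol in free energy: its correction is -2.0 kcal/mol. Four in five of 193 counted steps of the class show a correction from -2.2 kcal/mol to -1.2 kcal/mol, median -1.8 kcal/mol; this step's correction lies inside that range. On a further step of the class take 1.8 kcal/mol off the electronic barrier and keep a margin of 0.6 kcal/mol: that held in at least four of five counted steps. What the median correction gives here, 22.4 kcal/mol, misses the computed 22.2 kcal/mol by 0.2 kcal/mol: inside the margin.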